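The question is what changes between the two sides of the step `C[O:3][C:8][CH3:2]>>C[O:3][CH:8]=[CH2:2]`, and by how much the two sides differ. C8 is the carbene carbon, drawn with two bonds and no hydrogen on it. O3 of a methoxy group sits directly on C8. Beside it stands C2, a methyl carbon, and H2 is one of the three hydrogens on C2. The step drawn here, read from left to right, is a 1,2-shift of hydrogen in a singlet carbene.

The left side, `[CH3:2][C:8][O:3]C`, is methoxy(methyl)carbene, and the right side, `[CH2:2]=[CH:8][O:3]C`, is methyl vinyl ether. Each side is a single neutral molecule, and both have the same atoms. The bond H2-C8 is new on the product side, and the bond H2-C2 is gone. C2-C8 rises to a double bond, the one double bond of the product. C2 ends as a methylene end with two hydrogens. C8 ends with four bonds, counting that double bond, and now carries the former H2, the one hydrogen on that carbon.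

Throughout this class one molecule becomes another; each reaction energy is the difference between the reactant and the product, each at its lowest located minimum: what the product side has, less what the reactant side has; everything here is at B3LYP-D3(BJ)/def2-SVP in the gas phase, the geometries and harmonic frequencies too; 298.15 K, every species an ideal gas at 1 atm. This step has an electronic reaction energy of -50.0 kcal/mol; in free energy it stands at -46.7 kcal/mol: a correction of +3.3 kcal/mol. The number of molecules stays the same, so translation and nearly all rotation carry over: the entropy term alone comes to +1.7 kcal/mol; the rest of the correction, +1.6 kcal/mol, is zero-point energy and thermal enthalpy. Taking every class together, over 14,077 computed steps in which one molecule becomes another, none larger than 26 non-hydrogen atoms, the median correction is 0.0 kcal/mol, four in five from -1.7 kcal/mol to +2.8 kcal/mol; so a step of no known class is estimated by its electronic reaction energy unchanged, with 2.8 kcal/mol as the margin. Within the class, over 117 counted steps, the correction has its median at +1.7 kcal/mol; +0.3 kcal/mol to +2.8 kcal/mol holds four of five; the step told here stands over that range. The class's rule gives a further step's reaction energy in free energy as its electronic reaction energy plus 1.7 kcal/mol, give or take 1.4 kcal/mol, that range's farthest reach from its median; both margins are on the correction between the two kinds of energy, neither on the level's own error. Worked on this step, the rule by the count of molecules keeps -50.0 kcal/mol; computed: -46.7 kcal/mol; 3.3 kcal/mol apart, outside the count's margin of 2.8 kcal/mol. The class's rule, worked likewise: -50.0 kcal/mol plus 1.7 kcal/mol gives -48.3 kcal/mol, 1.6 kcal/mol from the computed -46.7 kcal/mol, outside the class's margin of 1.4 kcal/mol; on this step the class's rule is the closer of the two.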